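Notes to self on the ring expansion of `C[C:9]1(C)[O:6][C:2]12NC[NH:4]2` to `C[C:9]1(C)[NH:4]CN[C:2]1=[O:6]`.

Bond bookkeeping, by label. C9-N4 forms. C9-O6 breaks. N4-C2 breaks. C2-O6 is drawn single in the reactant and double in the product, so it rises to a double bond. Whole thing in one line: `C[C:9]1(C)[O:6][C:2]12NC[NH:4]2>>C[C:9]1(C)[NH:4]CN[C:2]1=[O:6]`.

What the drawings say. C2 is a spiro carbon. It belongs to a three-membered ring made of C9, O6 and C2, and to a four-membered ring that holds both nitrogens and one methylene carbon. C9 carries the two methyl groups. In the product N4 has left C2 and sits on C9, which gives a five-membered ring, and C2 is now a carbonyl carbon with O6 on it. The other nitrogen stays on C2 throughout. The reacting atoms C9, O6, C2 and N4 form a ring of four atoms at the transition state.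

Questions I want answered while walking the path. Where do the atoms stand near the reactant end of the bond-changing stretch, and what is the energy there? Where on that stretch does the transition state lie? Does the oxygen ring open in the same stretch as the nitrogen shift, or do these changes come one after the other? How high is the barrier?

Conventions, said once. For energies: unless something else is named, an energy here is an electronic energy at B3LYP-D3(BJ)/def2-SVP in the gas phase, and a barrier is counted from the minimum at the reactant end of the path. For the bonding measures: the bond orders are of Wiberg's kind, in the IAO basis and the charges are IAO charges.

Start near the reactant end and look at the three bonds around C9 and N4. In the calculation, at 2% of the stretch of the path in which the bonds change the electronic energy at B3LYP-D3(BJ)/def2-SVP in the gas phase is 16.8 kcal/mol above the minimum at the reactant end of the path, with C9-N4 at 2.56 Å (bond order 0.03), C9-O6 at 1.69 Å (0.76), N4-C2 at 1.46 Å (0.96).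

Next thing to look at is the top of the profile, same three bonds, with an eye on the two contacts of C9. On location, the transition state lies at 51% of the stretch of the path in which the bonds change. The optimised path shows that at 51% of the stretch of the path in which the bonds change the electronic energy at B3LYP-D3(BJ)/def2-SVP in the gas phase is 40.8 kcal/mol above the minimum at the reactant end of the path, with C9-N4 at 2.24 Å (bond order 0.27), C9-O6 at 2.31 Å (0.22), N4-C2 at 1.56 Å (0.75).

Now the sequence question. For the oxygen ring against the new bond to nitrogen, along the path C9-N4 lags behind C9-O6. For the oxygen ring against the old bond from nitrogen to the spiro carbon, along the path N4-C2 lags behind C9-O6. The halfway marks put positions on this: C9-O6 reaches half of its change at 33% of the stretch of the path in which the bonds change, whereas C9-N4 reaches half of its change at 64% of that stretch. As for the overall form, the path has a single stage.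

Last, the height. The path's own top corresponds to a barrier of 40.8 kcal/mol in electronic energy above the minimum at the reactant end of the path at B3LYP-D3(BJ)/def2-SVP in the gas phase. A single-point energy on the same geometries gives a barrier of 44.7 kcal/mol in electronic energy above the minimum at the reactant end of the path at ωB97M-V/def2-TZVP//B3LYP-D3(BJ)/def2-SVP in the gas phase.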